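The problem as it is set: an amidine and an amide combine in one step, `[H]/N=[C:1](/C)[NH2:2].N[CH:6]=[O:9]>>[H]/N=[C:1](/C)[O:9][CH:6](N)[NH2:2]`. How high is the barrier, and how long are N2-C6, C1-O9 and C1-N2 at the transition state? The convention is this: barriers are counted from the separate reactants, each as the data set optimised it on its own; unless something else is named they are given in electronic energy, in the gas phase, at B3LYP-D3/TZVP. The energies are the RGD1 data set's own, at B3LYP-D3/TZVP; the set assigned the saddle point to this reaction with a trained classifier and reports no path followed from it at a DFT level; bond orders and charges are ours, at B3LYP-D3(BJ)/def2-SVP on the data set's geometries.

Begin with the drawn structures. In the reactant `[H]/N=[C:1](/C)[NH2:2]`, C1 carries an imine nitrogen, a methyl group and the amino nitrogen N2. In the reactant `N[CH:6]=[O:9]`, C6 carries a hydrogen, an amino group and the doubly bonded oxygen O9. In the product `[H]/N=[C:1](/C)[O:9][CH:6](N)[NH2:2]`, O9 sits between C1 and C6, and N2, still with both of its hydrogens, is attached to C6. Reading the two sides against each other gives the list of changes. N2-C6 forms. C1-O9 forms. C1-N2 breaks. C6-O9 drops to a single bond. No hydrogen changes its place. The four reacting atoms C1, N2, C6 and O9 make up a ring of four atoms at the saddle point, so the step is a swap of partners across that ring.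

What height does such a swap call for? The forecaster reasoned that cleaving the amidine's carbon-nitrogen bond gives up delocalisation energy, and that opening the amide carbonyl should cost in the same manner. It reasoned that a ring of four atoms arranges the orbitals poorly for making and breaking bonds at once. The forecaster thought that the methyl group might help by stabilising positive charge on the amidine carbon. The product was expected to lie above the reactants and the saddle point above both.

For the climb the calculation gives a barrier of 56.6 kcal/mol in electronic energy at B3LYP-D3/TZVP in the gas phase (above the separate reactants, each as the data set optimised it on its own). On that height, the blind forecast of 46.0 kcal/mol for the barrier in electronic energy at B3LYP-D3/TZVP in the gas phase (above the separate reactants, each as the data set optimised it on its own) came out 10.6 kcal/mol too low. For the balance between the two sides the calculation gives a reaction energy of 10.0 kcal/mol in electronic energy at B3LYP-D3/TZVP in the gas phase (between the molecules of the two sides, each as the data set optimised it on its own). The way back from the product has a reverse barrier of 46.6 kcal/mol in electronic energy at B3LYP-D3/TZVP in the gas phase (above the product as the data set optimised it on its own).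

Next, how does the ring look at the saddle point? The forecaster argued that an amine nitrogen adding to a carbonyl carbon is the natural nucleophilic event, so the new carbon-nitrogen bond should be the more developed of the two new bonds. It reasoned that the amide's amino group makes the carbonyl carbon less electrophilic, so that this attack should still be incomplete. The forecaster held that the oxygen must give up part of its carbonyl character to bind, so the new carbon-oxygen contact was expected to be the longer one.

The calculated geometry has N2-C6 at 1.55 Å and C1-O9 at 1.85 Å and C1-N2 at 1.72 Å at the transition state. On the new bond to nitrogen, the forecast of 1.75 Å for N2-C6 came out 0.20 Å too long. On the new bond to oxygen, the forecast of 1.95 Å for C1-O9 came out 0.10 Å too long, which counts as a hit.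

Lengths of unlike bonds are awkward to set side by side, and bond orders help here; charges are IAO charges and bond orders are Wiberg bond orders in the IAO basis, at B3LYP-D3(BJ)/def2-SVP on the data set's geometries. Of the two new bonds, the bond order of N2-C6 at the transition state, 0.82, is larger than that of C1-O9, 0.42. On how far each has come: N2-C6 has made 79% of its change in bond order at the transition state, and C1-O9 has made 40% of its change in bond order. The bond to be given up shows a C1-N2 bond order of 0.61, and the former carbonyl shows a C6-O9 bond order of 1.11. Over the ring, the three forming and breaking bonds have made 56% of their change in bond order on average.

Answer: a barrier of 56.6 kcal/mol in electronic energy at B3LYP-D3/TZVP in the gas phase (above the separate reactants, each as the data set optimised it on its own); N2-C6 at 1.55 Å and C1-O9 at 1.85 Å and C1-N2 at 1.72 Å at the transition state.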